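In `COC(=O)[C:9]1=[CH:1][CH:5]=[CH:7]C1` the ester group sits on C9, a carbon of the five-membered ring. The ring runs on through C1, C5 and C7, each with one hydrogen, and a methylene carbon joins C7 back to C9. In `FC(F)C[CH:8]=[O:3]` the aldehyde carbon C8 is double bonded to O3 and carries the difluoroethyl chain. The whole step as drawn is `COC(=O)[C:9]1=[CH:1][CH:5]=[CH:7]C1.FC(F)C[CH:8]=[O:3]>>COC(=O)[C@:9]12C[C@H:7]([CH:5]=[CH:1]1)[O:3][C@H:8]2CC(F)F`.

As drawn, from left to right, this step is a hetero-Diels-Alder reaction of a diene with a heterodienophile.

Which bonds change? Two bonds form, C9-C8 and C7-O3. C8-O3 drops to a single bond, and so do C9-C1 and C5-C7, while C1-C5 rises to a double bond.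

How hard should this be, judged from the structures? The forecaster reasoned that a carbonyl is a poor dienophile next to an activated alkene. The forecaster reasoned that the ester group on C9 would lower the electron density of the diene, so that the pairing would be only weakly polarized. The lack of an acid to activate the aldehyde should raise the barrier. The ring should help by holding the diene in the reactive conformation.

And the energy of the whole step? Two pi bonds would be traded for two sigma bonds, one of them a carbon-oxygen bond. The forecaster argued that the strong carbonyl pi bond would make the step less exothermic than an all-carbon addition. Building the bicyclic framework with its quaternary bridgehead should cost some energy. The forecaster expected the step to be downhill in electronic energy all the same.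

How high is the saddle point? Unless something else is named, barriers are counted from the separated molecules and given in electronic energy, in the gas phase, at ωB97M-V/def2-TZVP//B3LYP-D3(BJ)/def2-SVP. The transition state computed for this step is the exo one. The calculation gives a barrier of 20.3 kcal/mol at ωB97M-V/def2-TZVP//B3LYP-D3(BJ)/def2-SVP in the gas phase, in electronic energy, above the separated molecules. The blind forecast of 27.0 kcal/mol for the barrier in electronic energy above the separated molecules at ωB97M-V/def2-TZVP//B3LYP-D3(BJ)/def2-SVP in the gas phase turned out 6.7 kcal/mol too high.

What happens to that figure as the kind of energy changes? Including zero-point energy leads to a barrier of 22.8 kcal/mol at ωB97M-V/def2-TZVP//B3LYP-D3(BJ)/def2-SVP in the gas phase, in electronic energy with zero-point energy, above the separated molecules. Enthalpy comes next, with a barrier of 21.8 kcal/mol at ωB97M-V/def2-TZVP//B3LYP-D3(BJ)/def2-SVP in the gas phase, in enthalpy, above the separated molecules.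

The next height is the activation quantity that governs the rate of a step, the work needed to bring the molecules to the transition state. The harmonic treatment yields a barrier of 37.2 kcal/mol at ωB97M-V/def2-TZVP//B3LYP-D3(BJ)/def2-SVP in the gas phase, in free energy (harmonic, 1 atm), above the separated molecules. Treating the low modes after Grimme yields a barrier of 37.6 kcal/mol at ωB97M-V/def2-TZVP//B3LYP-D3(BJ)/def2-SVP in the gas phase, in free energy (low modes after Grimme, 1 atm), above the separated molecules.

One choice remains, the standard state. Changing it gives a barrier of 35.3 kcal/mol at ωB97M-V/def2-TZVP//B3LYP-D3(BJ)/def2-SVP in the gas phase, in free energy (harmonic, 1 M), above the separated molecules. The same change with the low modes after Grimme gives a barrier of 35.7 kcal/mol at ωB97M-V/def2-TZVP//B3LYP-D3(BJ)/def2-SVP in the gas phase, in free energy (low modes after Grimme, 1 M), above the separated molecules.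

Where does the step lead? The step ends with a reaction energy of -10.1 kcal/mol at ωB97M-V/def2-TZVP//B3LYP-D3(BJ)/def2-SVP in the gas phase, in electronic energy, between the separate, relaxed molecules of the two sides. The blind forecast of -13.0 kcal/mol for the reaction energy in electronic energy between the separate, relaxed molecules of the two sides at ωB97M-V/def2-TZVP//B3LYP-D3(BJ)/def2-SVP in the gas phase turned out 2.9 kcal/mol too low. The path itself shows a reaction energy of -3.8 kcal/mol at ωB97M-V/def2-TZVP//B3LYP-D3(BJ)/def2-SVP in the gas phase, in electronic energy, between the minima at the two ends of the path. The same pair of minima shows a reaction energy of 2.2 kcal/mol at B3LYP-D3(BJ)/def2-SVP in the gas phase, in electronic energy, between the minima at the two ends of the path.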